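`COB(OC)[C@H]1[C@H](C)[C@@H:6]2[N:9]=[N:7][C@@:4]1(C)[N:5]=[N:2]2`

C4-N5 and N2-C6 are the bonds to be broken, and the reaction as drawn is `COB(OC)[C@H]1[C@H](C)[C@@H:6]2[N:9]=[N:7][C@@:4]1(C)[N:5]=[N:2]2>>COB(OC)[C@H]1[C@H](C)[CH:6]=[N:9][N:7]=[C:4]1C.[N:2]#[N:5]`.

As drawn, from left to right, this step is a retro-Diels-Alder loss of dinitrogen from the bicyclic adduct of an azine and an alkene.

The reactant, `COB(OC)[C@H]1[C@H](C)[C@H:6]2[N:2]=[N:5][C@:4]1(C)[N:7]=[N:9]2`, is a bicycle with C4 and C6 as its bridgeheads. Three bridges of two atoms each join them: the nitrogen pair N7 and N9, linked by the double bond N9-N7; the nitrogen pair N5 and N2, linked by the double bond N5-N2; and a pair of saturated carbons. N7 and N5 stand on C4, while N9 and N2 stand on C6. C4 carries a methyl group and has no hydrogen, and C6 carries one hydrogen. The saturated carbon bonded to C4 bears a dimethoxyboryl group, whose boron is bonded to that carbon and to two methoxy oxygens. The saturated carbon bonded to C6 bears a methyl group.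

Two molecules stand on the product side. One is dinitrogen, `[N:2]#[N:5]`, made of N2 and N5 alone. The other is `COB(OC)[C@@H]1[C:4](C)=[N:7][N:9]=[CH:6][C@H]1C`, a six-membered ring of C4, N7, N9, C6 and the two saturated carbons. No bond on the product side joins two atoms that were apart in the reactant. C4-N7 rises to a double bond, and C6-N9 rises to a double bond. N9-N7 drops to a single bond. N5-N2 rises to a triple bond.

All energies are electronic energies in the gas phase; the geometries come from B3LYP-D3(BJ)/def2-SVP and stay the same at both levels; by reaction energy is meant the difference between the separate, relaxed molecules of the two sides.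

At B3LYP-D3(BJ)/def2-SVP this step's reaction energy is -32.7 kcal/mol; at ωB97M-V/def2-TZVP it is -36.4 kcal/mol, a shift of -3.7 kcal/mol.

Within the class, over 538 counted steps, the shift has its median at -3.1 kcal/mol; -3.6 kcal/mol to -2.4 kcal/mol holds eight of ten; this step, one of those counted, lies under that span.

With a further step of this class in hand, its reaction energy at B3LYP-D3(BJ)/def2-SVP less 3.1 kcal/mol stands for the one at ωB97M-V/def2-TZVP, allowing 0.7 kcal/mol, as far as that span reaches from the median; the margin is on the shift between the two levels alone, not on how accurate either level is.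

On this step: -32.7 kcal/mol less 3.1 kcal/mol gives -35.8 kcal/mol; the value computed at ωB97M-V/def2-TZVP is -36.4 kcal/mol, a gap of 0.6 kcal/mol, inside the margin; a step beyond the span's end nearer the median can still lie inside the margin, which is the span's longer side.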